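`N#C[C:9]#[C:4]C#N.C[S:6][OH:5]`

Start with three bonds, C9-H5, C4-S6 and O5-H5, and look at where they sit in the drawing: `N#C[C:9]#[C:4]C#N.C[S:6][OH:5]>>C[S@@:6](/[C:4](C#N)=[CH:9]/C#N)=[O:5]`. C9-H5 and C4-S6 form, and O5-H5 breaks. The drawing also shows S6-O5 single on the left and double on the right, and C9-C4 triple on the left and double on the right. As drawn, from left to right, this step is a syn addition of a sulfenic acid to an alkyne over five centres, giving the vinyl sulfoxide. Partner A is `N#C[C:9]#[C:4]C#N`, which bears C4 and C9, and partner B is `C[S:6][OH:5]`, which bears H5, O5 and S6.

What stands next to the reacting atoms? C4 and C9 each carry a cyano group. S6 carries a methyl group and O5, and O5 carries H5. Now, what do you have to settle? How far has each bond come at the transition state? Which partner gives electrons? How high is the barrier, and where does the step end?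

Take the geometry. How long are the three bonds at the saddle point? The calculation finds lengths of 1.67 Å for C9-H5 and 2.28 Å for C4-S6 and 1.05 Å for O5-H5 at the transition state. Set these beside the ends of the path, where you meet an O5-H5 distance of 0.97 Å at the reactant end of the path, a C9-H5 distance of 1.10 Å at the product end of the path and a C4-S6 distance of 1.85 Å.

How far has each bond come, then? For that question, note that charges are IAO charges and bond orders are Wiberg bond orders in the IAO basis, at B3LYP-D3(BJ)/def2-SVP. C4-S6 has covered 51% of the way to its product bond order at the transition state. C9-H5 has covered 21% of the way to its product bond order. O5-H5 has covered 23% of the way to its product bond order. Along the path O5-H5 and C9-H5 change together, and along the path the bonds change in one stage. And where does that put the saddle point on the path? On average the three forming and breaking bonds stand at 32% of their change in bond order at the transition state, and this is an early transition state.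

What moves at the saddle point? You find a single imaginary frequency of 206i cm-1. C9-H5 makes up 52% of the stretching of the three forming and breaking bonds in the imaginary mode, and C4-S6 makes up 42% of the stretching of the three forming and breaking bonds in the imaginary mode.

Now, which partner gives electrons? Look at the two orbital pairings: the gap from the HOMO of partner A to the LUMO of partner B at B3LYP-D3(BJ)/def2-SVP, 9.0 eV, is larger than the gap from the HOMO of partner B to the LUMO of partner A at B3LYP-D3(BJ)/def2-SVP, 2.8 eV. In the charges, partner B has given up 0.38 e of charge at the transition state, and partner A has taken up 0.38 e of charge at the transition state. On sulfur, S6 carries a charge of 0.36 e on S6 at the reactant end of the path and then a charge of 0.70 e on S6 at the transition state.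

How high is the climb? For the energies, the setting, unless another is named: electronic energy, ωB97M-V/def2-TZVP//B3LYP-D3(BJ)/def2-SVP, the gas phase, with a barrier measured from the separated molecules. This step needs a barrier that comes to 5.8 kcal/mol above the separated molecules, in electronic energy at ωB97M-V/def2-TZVP//B3LYP-D3(BJ)/def2-SVP in the gas phase. Where does it end? The calculation closes the step with a reaction energy that comes to -34.6 kcal/mol between the separate, relaxed molecules of the two sides, in electronic energy at ωB97M-V/def2-TZVP//B3LYP-D3(BJ)/def2-SVP in the gas phase.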